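The forecaster's first thought went to the drawing itself, `CCC[C:7](=[C:2]=[O:1])[C:4](C)=[O:6].C[C:3]#[C:10]C>>CCC[c:7]1[c:2](=[O:1])[c:10](C)[c:3](C)[o:6][c:4]1C`. The forecaster pictured a chain of four atoms running from the ketone oxygen O6 through C4 and C7 to the ketene carbon C2, and it reasoned that C3 and C10 would supply the other two atoms. The step drawn here, read from left to right, is a [4+2] cycloaddition of an alpha-oxoketene with an alkyne to a 4H-pyran-4-one. Partner A is `CCC[C:7](=[C:2]=[O:1])[C:4](C)=[O:6]`, which bears O1, C2, C4, O6 and C7, and partner B is `C[C:3]#[C:10]C`, which bears C3 and C10.

In partner A, C7 carries the propyl group and stands between C2 and C4. C2 is doubly bonded to both C7 and O1, and C4 carries a methyl group and a double bond to O6. In partner B, C3 and C10 share a triple bond and each bears a methyl group. As drawn, O6-C3 forms and C2-C10 forms. The product contains a six-membered ring. In that product C4-C7 rises to a double bond, O6-C4 drops to a single bond and C7-C2 drops to a single bond, while C3-C10 remains as a double bond.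

The forecaster reasoned that C2 would be the most electrophilic site of partner A. It thought that C10 would act as a nucleophilic pi centre. The forecaster concluded that C2-C10 should lead and should stand at the shorter of the two distances. The forecaster judged O6 to be a weak nucleophile toward C3, and it expected O6-C3 to trail and to remain long at the transition state. It inferred that this bond would be closer to a contact than to a partial bond. The methyl groups of partner B were thought to give some electron release. The forecaster argued that partner B would still not be a strongly electron-rich reactant, and it judged the height of the barrier on that ground. The forecaster expected a strongly exergonic step with one bond still unformed at the saddle point. It reasoned that such a transition state should sit early on the path. It pictured both partners as only slightly deformed at that point, and it expected the main geometric change to come after the saddle point.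

Now the energies. The level is B3LYP-D3(BJ)/def2-SVP in the gas phase and the energies are given in free energy (harmonic, 1 M), unless something else is named; a barrier is counted from the complex of the two partners. The step as a whole comes to a -50.0 kcal/mol reaction energy in free energy (harmonic, 1 M) between the minima at the two ends of the path at B3LYP-D3(BJ)/def2-SVP in the gas phase. Three evaluations on the same structures come next. One returns a 29.8 kcal/mol barrier in free energy (harmonic, 1 M) above the complex of the two partners at ωB97M-V/def2-TZVP//B3LYP-D3(BJ)/def2-SVP in the gas phase. Another returns a 28.9 kcal/mol barrier in free energy (harmonic, 1 M) above the complex of the two partners at ωB97X-D/def2-SVP//B3LYP-D3(BJ)/def2-SVP in the gas phase. A third returns a 27.6 kcal/mol barrier in free energy (harmonic, 1 M) above the complex of the two partners at M06-2X/6-31G(d)//B3LYP-D3(BJ)/def2-SVP in the gas phase. The series closes with a 24.3 kcal/mol barrier in free energy (harmonic, 1 M) above the complex of the two partners at B3LYP-D3(BJ)/def2-SVP in the gas phase. The blind forecast of 24.0 kcal/mol for the barrier in free energy (harmonic, 1 M) above the complex of the two partners at B3LYP-D3(BJ)/def2-SVP in the gas phase was 0.3 kcal/mol too low, which counts as a hit.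

The geometry of the saddle point is the next question. The optimised structure has C2-C10 at 1.86 Å at the transition state. The forecast of 2.15 Å for C2-C10 was 0.29 Å too long. The closed ring carries C2-C10 at 1.47 Å at the product end of the path. On the oxygen side the calculation reports O6-C3 at 2.41 Å at the transition state. The forecast of 2.65 Å for O6-C3 was 0.24 Å too long. Its counterpart in the ring is O6-C3 at 1.36 Å at the product end of the path.

The path has a single stage. The bond orders are of Wiberg's kind, in the IAO basis and the charges are IAO charges. The bond order of O6-C3 at the transition state, 0.10, is smaller than that of C2-C10, 0.47. O6-C3 has covered 9% of the way to its product bond order at the transition state, and C2-C10 has covered 44% of the way to its product bond order. Within partner A, the saddle point has a C4-C7 bond order of 1.19 and a C7-C2 bond order of 1.39. Charge also moves between the two partners. Partner A has taken up 0.31 e of charge at the transition state, and partner B has given up 0.31 e of charge at the transition state. On average the two forming bonds stand at 27% of their change in bond order at the transition state, with a synchronicity of 0.34 at the transition state. The blind forecast that the transition state would be early holds: this is an early transition state.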